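`CCC(=O)c1cc[n:4][c:5]([N:2]=[N+:1]=[N-:6])c1`

What can be claimed here before any calculation is consulted? Only what the drawing allows, so that comes first. The reactant is a pyridine ring. N4 is the ring nitrogen and carries no substituent. Its neighbour C5 carries the azide chain, attached through N2, with N1 in the middle and N6 at the free end. A propanoyl group stands on another ring carbon, two ring positions away from C5, so it is attached to neither N4 nor C5.

The reaction as drawn is `CCC(=O)c1cc[n:4][c:5]([N:2]=[N+:1]=[N-:6])c1>>CCC(=O)c1cc[n:4]2[c:5](c1)[n:2][n:1][n:6]2`.

The step drawn here, read from left to right, is an azide-tetrazole ring closure.

Now read the two sides against each other, atom by atom. N6 is a chain end on the left and is bonded to N4 on the right, so a new ring closes. Its five members are N4, C5, N2, N1 and N6, and it shares the edge between N4 and C5 with the six-membered ring. N4-N6 is the only new bond in the drawing. The atoms of C5-N2 and of N1-N6 stay joined on both sides. The formal charges of the azide, plus on N1 and minus on N6, are absent from the drawn product.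

That is as far as the structures go, and several things remain open. Is there any stopping place between the two ends? Where along the path does the transition state lie? How high is it? How far has the new bond come at the places worth examining? And how do the two ends of the path compare in energy?

A height means nothing until its reference is fixed: barriers are counted from the minimum at the reactant end of the path; unless something else is named they are given in electronic energy, in the gas phase, at B3LYP-D3(BJ)/def2-SVP. The word used for the new bond needs the same care. By bond order is meant the Wiberg bond order in the IAO basis.

Take the possible stopping place to begin with, since every later question depends on it. The path has a single stage.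

On the climb, the thing to watch is the gap between N4 and N6, the two atoms of the new bond. At 26% of the stretch of the path in which the bonds change the electronic energy at B3LYP-D3(BJ)/def2-SVP in the gas phase is 19.0 kcal/mol above the minimum at the reactant end of the path, with N4-N6 at 2.20 Å (bond order 0.24).

Where, then, is the top? The transition state comes at 47% of the stretch of the path in which the bonds change.

How is that position to be judged when the bond changes are the yardstick? Judged by how far the bond changes have come, the transition state is early.

How high is the top? The calculation arrives at a 20.6 kcal/mol barrier in electronic energy above the minimum at the reactant end of the path at B3LYP-D3(BJ)/def2-SVP in the gas phase. Beside it stands a 20.1 kcal/mol barrier in electronic energy above the minimum at the reactant end of the path at ωB97M-V/def2-TZVP//B3LYP-D3(BJ)/def2-SVP in the gas phase.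

Beyond the top, the same gap between N4 and N6 is again the thing to inspect, along with the energy at that place. At 76% of the stretch of the path in which the bonds change the electronic energy at B3LYP-D3(BJ)/def2-SVP in the gas phase is 15.4 kcal/mol above the minimum at the reactant end of the path, with N4-N6 at 1.67 Å (bond order 0.83). At 76% of that stretch the path is not yet at its end: the energy there lies 15.0 kcal/mol above the minimum at the product end of the path. The step comes with a 0.4 kcal/mol reaction energy in electronic energy between the minima at the two ends of the path at B3LYP-D3(BJ)/def2-SVP in the gas phase. This step's reaction energy is better taken from ωB97M-V/def2-TZVP, which on the same geometries gives -5.1 kcal/mol. In electronic energy the step is therefore downhill, not uphill.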